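`CC(=O)c1ccc([C:6](/[CH:7]=[CH:4]\[CH:3]=[CH2:9])=[CH2:1])cc1>>CC(=O)c1ccc([C:6]2=[CH:7][CH:4]=[CH:3][CH2:9][CH2:1]2)cc1`

`OC[C:6](/[CH:7]=[CH:4]\[CH:3]=[CH2:9])=[CH2:1]>>OC[C:6]1=[CH:7][CH:4]=[CH:3][CH2:9][CH2:1]1`

Taken from left to right as drawn, each of the two reactions is a 6 pi electrocyclic ring closure.

Both the 4-acetylphenyl member and the hydroxymethyl member have the same reacting backbone. On the left-hand side of each stands an open chain of six carbons, running C1, C6, C7, C4, C3, C9, with methylene ends at C1 and C9. Its double bonds are C6-C1, C7-C4 and C3-C9. On the right-hand side of each stands a ring. That ring has six carbons and two double bonds. The new bond is C9-C1, which joins the two chain ends and closes the ring. C6-C1, C4-C7 and C9-C3 each drops to a single bond, while C7-C6 and C3-C4 each rises to a double bond. The one changed group sits on C6 on both sides of each reaction: directly on an atom whose bonds change, and next to C1, one end of the new bond. In the 4-acetylphenyl member, C6 carries a benzene ring through one of its carbons, and the acetyl group stands on the ring carbon opposite. In the hydroxymethyl member, C6 carries a methylene carbon, and the hydroxyl oxygen on that carbon stands two bonds from C6.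

Structures are not part of the comparison: reactants and products are the gas-phase ones in both media; the four reaction energies are electronic energies, computed at B3LYP-D3(BJ)/def2-SVP; reaction energies are ranked with their signs, the more negative being the lower, and not ranked at 1.0 kcal/mol or less apart; right-hand side less left-hand side, taken between the reactant and the product, each at its lowest located minimum: that is either member's reaction energy.

Taken in the gas phase, the reaction energy is -21.9 kcal/mol in the 4-acetylphenyl member's case and -20.1 kcal/mol in the hydroxymethyl member's: a difference of 1.8 kcal/mol, and the 4-acetylphenyl member lies lower.

The 4-acetylphenyl member has a reaction energy of -22.0 kcal/mol in a conductor-like polarizable continuum model of acetonitrile, the hydroxymethyl member one of -19.8 kcal/mol: the 4-acetylphenyl member is lower in reaction energy by 2.2 kcal/mol.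

The hydroxymethyl member's reaction energy less the 4-acetylphenyl member's equals the energy of an exchange on paper, in which the hydroxymethyl member's reaction runs forwards and the 4-acetylphenyl member's backwards.

As the medium changes, the 4-acetylphenyl member's reaction energy shifts by -0.1 kcal/mol, the hydroxymethyl member's by +0.3 kcal/mol; the difference between the two changes by 0.4 kcal/mol, from +1.8 kcal/mol to +2.2 kcal/mol.

From 97 reactions of this class 146 pairs were formed and counted: signs aside, the median is 0.4 kcal/mol for a reaction energy's shift and 0.2 kcal/mol for a difference's change, and 0.6 kcal/mol bounds the change in eight pairs out of ten; 101 pairs can be ranked in the gas phase, and in the conductor-like model of acetonitrile the ranking is unchanged in 92, reversed in none and lost, as too close, in 9; this pair is one of the pairs counted for the class.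

If a further pair from the class is to be judged, carry the difference in the gas phase over unchanged; eight times out of ten the difference in the conductor-like model of acetonitrile lies within 0.6 kcal/mol of that; in 92 of the 101 ranked pairs the lower member stays the same; for a single reaction energy the median shift is 0.4 kcal/mol: at least twice a difference's 0.2 kcal/mol; agreement between the two settings is counted; the accuracy of the continuum model is a separate matter.

This pair's own difference changes by 0.4 kcal/mol between the two settings, within the rule's 0.6 kcal/mol; the ranking is the same both times: the 4-acetylphenyl member lies lower in the gas phase and in the conductor-like model of acetonitrile.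

How often such an estimate holds was counted on some computed cases of the class; for further cases it may hold less often.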